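Four bonds are at stake in `CC(=O)c1ccc([C@H:2]2[CH2:3][CH:9]=[N:7]2)cc1>>CC(=O)c1ccc(/[CH:2]=[N:7]/[CH:9]=[CH2:3])cc1`: C3-C2, C3-C9, N7-C2 and C9-N7. C3-C2 breaks, and the four-membered ring of C2, C3, C9 and N7 opens. C3-C9 rises to a double bond, N7-C2 rises to a double bond, and C9-N7 drops to a single bond. Read along the chain, the product runs from the methylene end C3 through C9 and N7 to C2. C2 carries a benzene ring with an acetyl group at the para position on both sides of the arrow. As drawn, from left to right, this step is a four-electron ring opening of a 1-azetine.

The saddle point of this step and the minima on both sides were optimised at B3LYP-D3(BJ)/def2-SVP. Three further levels are single points on those same geometries: B3LYP-D3(BJ)/6-31G(d), M06-2X/6-311+G(d,p) and ωB97X-D/def2-SVP. How high is the barrier at the geometry's own level? How far does the number shift on going to each of the three others, and in which direction? What energy separates the two ends of the step at each level?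

In what follows, barriers are counted from the reactant at its lowest located minimum; unless something else is named they are given in electronic energy, in the gas phase, at B3LYP-D3(BJ)/def2-SVP. The shifts come ahead of the barriers themselves. With the basis set exchanged, set against B3LYP-D3(BJ)/def2-SVP, B3LYP-D3(BJ)/6-31G(d)//B3LYP-D3(BJ)/def2-SVP moves the barrier, counted from the reactant at its lowest located minimum, by 0.5 kcal/mol, which counts as about the same, both in electronic energy in the gas phase. Turning to a different functional and a different basis set, set against B3LYP-D3(BJ)/def2-SVP, M06-2X/6-311+G(d,p)//B3LYP-D3(BJ)/def2-SVP raises the barrier, counted from the reactant at its lowest located minimum, by 3.5 kcal/mol, both in electronic energy in the gas phase. With the basis set of the geometry's own level kept and another functional in place, set against B3LYP-D3(BJ)/def2-SVP, ωB97X-D/def2-SVP//B3LYP-D3(BJ)/def2-SVP raises the barrier, counted from the reactant at its lowest located minimum, by 6.0 kcal/mol, both in electronic energy in the gas phase.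

Now the barriers, level by level, in the same order. This step faces a barrier of 26.2 kcal/mol in electronic energy above the reactant at its lowest located minimum at B3LYP-D3(BJ)/def2-SVP in the gas phase. The single point with the exchanged basis set returns a barrier of 26.7 kcal/mol in electronic energy above the reactant at its lowest located minimum at B3LYP-D3(BJ)/6-31G(d)//B3LYP-D3(BJ)/def2-SVP in the gas phase. Next in the sequence stands a barrier of 29.7 kcal/mol in electronic energy above the reactant at its lowest located minimum at M06-2X/6-311+G(d,p)//B3LYP-D3(BJ)/def2-SVP in the gas phase. The remaining single point comes with a barrier of 32.2 kcal/mol in electronic energy above the reactant at its lowest located minimum at ωB97X-D/def2-SVP//B3LYP-D3(BJ)/def2-SVP in the gas phase.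

The two ends of the step remain, the closed ring of `CC(=O)c1ccc([C@H]2CC=N2)cc1` and the open chain of `C=C/N=C/c1ccc(C(C)=O)cc1`. For this pair the calculation finds a reaction energy in electronic energy between the separate, relaxed molecules of the two sides at B3LYP-D3(BJ)/def2-SVP in the gas phase that comes to -15.4 kcal/mol. The exchanged basis set yields a reaction energy in electronic energy between the separate, relaxed molecules of the two sides at B3LYP-D3(BJ)/6-31G(d)//B3LYP-D3(BJ)/def2-SVP in the gas phase that comes to -13.9 kcal/mol. The next single point brings a reaction energy in electronic energy between the separate, relaxed molecules of the two sides at M06-2X/6-311+G(d,p)//B3LYP-D3(BJ)/def2-SVP in the gas phase that comes to -10.0 kcal/mol. The sequence closes with a reaction energy in electronic energy between the separate, relaxed molecules of the two sides at ωB97X-D/def2-SVP//B3LYP-D3(BJ)/def2-SVP in the gas phase that comes to -8.1 kcal/mol.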